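How high is the barrier here? I turn to the drawing.

`O(c1c(ccc(Nc2nc(C)[cH:6][c:2](n2)[N:5]2[CH2:9][CH2:1][CH2:4][C@@H:8]([C:3]#N)[CH2:7]2)c1)F)C`

I read the moving part first. It is the six-membered ring C9-C1-C4-C8-C7-N5. N5 is bonded to C2 of a pyrimidine. C8 carries a nitrile, and C3 is its carbon. C6 is the pyrimidine carbon bonded to C2. The next carbon along carries a methyl group. Across the pyrimidine, an amino link leads to a benzene ring with methoxy and fluoro groups. What happens here is a piperidine ring leaving its chair. In the chair, C3 on C8 is equatorial. The ring starts as a chair and ends as a twist-boat. The origin of energies and geometries is OrbMol v2 (a neural network potential).

The forecaster began with cyclohexane as the reference and saw N5 bonded directly to the electron-poor pyrimidine at C2. The nitrogen lone pair, the forecaster reasoned, spread into that ring, held N5 nearly planar, eased the torsions at the ring bonds to N5 and softened the ring a little, which brought the barrier slightly below the cyclohexane value. Eclipsing around C1, C4 and C9 on the way to the saddle point remained the main cost, and the flattened nitrogen gave those methylene bonds no relief. The pyrimidine plane kept C7 and C9 near the hydrogen on C6 and the ring nitrogen on the other side, which suggested a small conjugation penalty, though the pyrimidine could follow the motion. The nitrile on C8 looked slender and linear, able to sit pseudo-equatorial in the twist-boat at almost no cost and perhaps with a little dipolar relief. The forecaster therefore placed the twist-boat above the chair by slightly less than the cyclohexane gap, with the barrier a little under that of cyclohexane.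

Now I open the calculation. The zero is the starting form, in gas-phase electronic energy, unless noted. First I take the path upward, and I find a climb of 6.2 kcal/mol in electronic energy to the saddle point. The barrier belongs to one starting conformer. The guess for the barrier in electronic energy, 9.6 kcal/mol, lay 3.4 kcal/mol too high. I turn to the thermal picture and get a free energy barrier of 6.9 kcal/mol at 298 K (Grimme's treatment of low modes). The potential was fitted to ωB97M-V in def2-TZVPD.

Next I inspect the geometry along the path. At the saddle point the ring's puckering amplitude comes to 0.61 Å; it is 0.56 Å in the chair and 0.76 Å in the twist-boat. The angle sum at N5 moves from about 355° through 360° at the saddle to about 360°. The tilt about C2-N5, counted from flat, is about 5° in the transition structure.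

Last I reach the end of the step. The step ends 3.3 kcal/mol above its start in electronic energy. The guess for end minus start in electronic energy, 5.0 kcal/mol, turned out 1.7 kcal/mol too high. I also note a return barrier of 2.9 kcal/mol in electronic energy. In free energy at 298 K the end lies at 3.6 kcal/mol against the start. The opposite chair lies beyond this step and was not calculated.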